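Which bonds have to be made and broken in `C1C[N+:4]([O-:9])=[CH:2]C1.c1coc(C[C:3]#[CH:6])n1>>c1coc(C[C:3]2=[CH:6][C@H:2]3CCC[N:4]3[O:9]2)n1`? Reading the two sides, C2-C6 forms and O9-C3 forms, while C2-N4 drops to a single bond. C6-C3 is a triple bond on the left and a double bond on the right. No link between two atoms is drawn as lost outright. C2 is the ring carbon joined by the double bond to N4, and N4 carries O9 with its negative charge. C6 is the end of the alkyne, and C3 bears the methylene group that leads to the second ring.

The step drawn here, read from left to right, is a 1,3-dipolar cycloaddition of a nitrone to an alkyne.

Where does the geometry come from? The saddle point and the minima on both sides were optimised at B3LYP-D3(BJ)/def2-SVP in the gas phase, and each other level named here is a single point on those geometries. Three things are open. How high is the barrier? What number does each other level give for this saddle point? How far does each stand from the first? Unless something else is named, an energy here is an electronic energy at B3LYP-D3(BJ)/def2-SVP in the gas phase, and a barrier is counted from the separated molecules.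

The calculation places this saddle point at a barrier above the separated molecules, in electronic energy at B3LYP-D3(BJ)/def2-SVP in the gas phase that comes to 4.6 kcal/mol. Is that number tied to the basis set? With the functional held, one exchange of basis set brings a barrier above the separated molecules, in electronic energy at B3LYP-D3(BJ)/6-31G(d)//B3LYP-D3(BJ)/def2-SVP in the gas phase that comes to 4.5 kcal/mol. A further exchange brings a barrier above the separated molecules, in electronic energy at B3LYP-D3(BJ)/def2-TZVP//B3LYP-D3(BJ)/def2-SVP in the gas phase that comes to 10.3 kcal/mol. What of the plain functional, taken with two basis sets? Its entries are a barrier above the separated molecules, in electronic energy at B3LYP/def2-SVP//B3LYP-D3(BJ)/def2-SVP in the gas phase that comes to 12.4 kcal/mol and a barrier above the separated molecules, in electronic energy at B3LYP/6-31G(d)//B3LYP-D3(BJ)/def2-SVP in the gas phase that comes to 12.3 kcal/mol. Another functional closes the row, with a barrier above the separated molecules, in electronic energy at ωB97X-D/def2-SVP//B3LYP-D3(BJ)/def2-SVP in the gas phase that comes to 7.1 kcal/mol.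

Does the far end of the path depend on the level as well? Between the two sides, the calculation has a -52.9 kcal/mol reaction energy between the separate, relaxed molecules of the two sides, in electronic energy at B3LYP-D3(BJ)/def2-SVP in the gas phase. The two basis-set exchanges bring a -54.6 kcal/mol reaction energy between the separate, relaxed molecules of the two sides, in electronic energy at B3LYP-D3(BJ)/6-31G(d)//B3LYP-D3(BJ)/def2-SVP in the gas phase and a -44.5 kcal/mol reaction energy between the separate, relaxed molecules of the two sides, in electronic energy at B3LYP-D3(BJ)/def2-TZVP//B3LYP-D3(BJ)/def2-SVP in the gas phase. The plain functional brings a -45.4 kcal/mol reaction energy between the separate, relaxed molecules of the two sides, in electronic energy at B3LYP/def2-SVP//B3LYP-D3(BJ)/def2-SVP in the gas phase and a -47.1 kcal/mol reaction energy between the separate, relaxed molecules of the two sides, in electronic energy at B3LYP/6-31G(d)//B3LYP-D3(BJ)/def2-SVP in the gas phase. The remaining level has a -57.7 kcal/mol reaction energy between the separate, relaxed molecules of the two sides, in electronic energy at ωB97X-D/def2-SVP//B3LYP-D3(BJ)/def2-SVP in the gas phase.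

What, then, is the distance of each barrier from the one at the geometry's own level? Among the basis sets, in electronic energy in the gas phase, the change from B3LYP-D3(BJ)/def2-SVP to B3LYP-D3(BJ)/6-31G(d)//B3LYP-D3(BJ)/def2-SVP moves the barrier, counted from the separated molecules, by 0.1 kcal/mol, which counts as about the same. With the next one, in electronic energy in the gas phase, the change from B3LYP-D3(BJ)/def2-SVP to B3LYP-D3(BJ)/def2-TZVP//B3LYP-D3(BJ)/def2-SVP raises the barrier, counted from the separated molecules, by 5.7 kcal/mol. Turning to the plain functional, in electronic energy in the gas phase, the change from B3LYP-D3(BJ)/def2-SVP to B3LYP/def2-SVP//B3LYP-D3(BJ)/def2-SVP raises the barrier, counted from the separated molecules, by 7.8 kcal/mol. On its other basis set, in electronic energy in the gas phase, the change from B3LYP-D3(BJ)/def2-SVP to B3LYP/6-31G(d)//B3LYP-D3(BJ)/def2-SVP raises the barrier, counted from the separated molecules, by 7.7 kcal/mol (this shift includes the effect of dropping the dispersion correction). For the remaining functional, in electronic energy in the gas phase, the change from B3LYP-D3(BJ)/def2-SVP to ωB97X-D/def2-SVP//B3LYP-D3(BJ)/def2-SVP raises the barrier, counted from the separated molecules, by 2.5 kcal/mol.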